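`C[C@@H:5](c1ccoc1)[OH:8].C[N:3]=[CH2:9]`

Both alcohols carry a methyl group, a hydroxyl group and a hydrogen on C5, and the fourth group on C5 is a ring. With the 3-furyl ring, the reaction as drawn is `C[C@@H:5](c1ccoc1)[OH:8].C[N:3]=[CH2:9]>>C[C:5](c1ccoc1)=[O:8].C[NH:3][CH3:9]`. The other member has `C[C@@H:5](c1c(F)c(F)c(F)c(F)c1F)[OH:8]` as its alcohol, with a pentafluorophenyl ring on C5, and the same imine `[CH2:9]=[N:3]C`. H5 passes from C5 to C9, and H8 passes from O8 to N3. The group that varies sits directly on C5, an atom that loses its bond to H5.

What should the ring do to this transfer? The forecaster reasoned that C5 would lose electron density as H5 departed. The 3-furyl ring was expected to donate electron density into the forming carbonyl system. The forecaster argued that the five fluorine atoms would pull electron density away and weaken the carbon-hydrogen bond as a hydride donor. The two ortho fluorines were expected to twist the ring out of the plane of the forming carbonyl. The forecaster judged the help from the more acidic hydroxyl of the fluorinated alcohol to be minor. The forecaster concluded that the 3-furyl member should have the lower barrier, and it guessed a size for the gap as well.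

The level is ωB97M-V/def2-TZVP//B3LYP-D3(BJ)/def2-SVP in the gas phase, the energies are given in electronic energy and a barrier is counted from the separated molecules, unless something else is named. Concerning the two members, the blind forecast that the 3-furyl member would have the lower barrier holds: the barrier in electronic energy above the separated molecules at ωB97M-V/def2-TZVP//B3LYP-D3(BJ)/def2-SVP in the gas phase for the 3-furyl member, 27.1 kcal/mol, is lower than that for the pentafluorophenyl member, 28.7 kcal/mol. The blind forecast of 3.0 kcal/mol for the gap by which the 3-furyl member would lie below the other, both barriers taken in electronic energy above the separated molecules at ωB97M-V/def2-TZVP//B3LYP-D3(BJ)/def2-SVP in the gas phase, came out 1.4 kcal/mol too large, which counts as a hit. Between the members, the barrier in electronic energy above the separated molecules at ωB97M-V/def2-TZVP//B3LYP-D3(BJ)/def2-SVP in the gas phase of the pentafluorophenyl member lies 1.6 kcal/mol above that of the 3-furyl member.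

How far has each bond come at the transition state of each member? Bond orders are Wiberg bond orders in the IAO basis and charges are IAO charges, at B3LYP-D3(BJ)/def2-SVP. The ring stands on C5, and the bonds to ask about next are H5-C5 and H5-C9. On these two bonds and on the charges, the two members are about the same in the share of its change in bond order that H5-C9 has made, the share of its change in bond order that H5-C5 has made, the charge on H5, the charge on C5, the charge on O8, the charge on H8 and the charge on C9, all at the transition state. Within the members, at the transition state of the 3-furyl member, H5-C5 and H5-C9 are about equally far along, and H5-C5 and H5-C9 are about equally far along at the transition state of the pentafluorophenyl member.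

The bonds of the other hydrogen come next, O8-H8 and H8-N3. The share of its change in bond order that O8-H8 has made at the transition state of the pentafluorophenyl member, 63%, is larger than that at the transition state of the 3-furyl member, 56%. The share of its change in bond order that H8-N3 has made at the transition state of the 3-furyl member, 55%, is smaller than that at the transition state of the pentafluorophenyl member, 62%. Taking this pair of bonds within each member, O8-H8 and H8-N3 are about equally far along at the transition state of the 3-furyl member, and at the transition state of the pentafluorophenyl member, O8-H8 and H8-N3 are about equally far along. Across the two hydrogens, at the transition state of the 3-furyl member, O8-H8 is further along than H5-C5, and at the transition state of the pentafluorophenyl member, H5-C5 is less advanced than O8-H8. The transition state is central in both members.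

At the imine nitrogen the calculation finds N3 with a charge of -0.28 e at the transition state of the 3-furyl member and N3 with a charge of -0.26 e at the transition state of the pentafluorophenyl member.

Where does the step end? The reaction energy in electronic energy between the separate, relaxed molecules of the two sides at ωB97M-V/def2-TZVP//B3LYP-D3(BJ)/def2-SVP in the gas phase for the pentafluorophenyl member, -6.8 kcal/mol, is higher than that for the 3-furyl member, -13.8 kcal/mol.

And the barriers at the level of the geometries? The barrier in electronic energy above the separated molecules at B3LYP-D3(BJ)/def2-SVP in the gas phase for the pentafluorophenyl member, 17.7 kcal/mol, is higher than that for the 3-furyl member, 16.1 kcal/mol.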